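Start with what is drawn, `O=C1CC[N+:6](=[CH2:3])[N-:9]1.CC(C)O[CH:4]=[CH2:5]>>CC(C)O[C@@H:4]1[CH2:3][N:6]2CCC(=O)[N:9]2[CH2:5]1`. The dipole `O=C1CC[N+:6](=[CH2:3])[N-:9]1` has a methylene end, C3, on the ring nitrogen N6, and a carbonyl group stands right beside the other nitrogen, N9. The alkene `[CH2:5]=[CH:4]OC(C)C` has a bare methylene end, C5, and its other carbon, C4, bears an isopropoxy group. In the second reaction of our pair the alkene is `[CH2:5]=[CH:4]CCC`, with a propyl group on C4. The dipole is the same in both. What has been changed, then? One group, and you find it on an atom that gains a bond. Two bonds form, C3-C4 and N9-C5.

What did a forecaster make of these structures, seeing no number? The forecaster reasoned that the carbonyl group would drain electron density from the dipole. It argued that the filled orbital of the alkene should then meet the empty orbital of the dipole. It reasoned that anything lifting that filled orbital should bring the barrier down. The forecaster judged that the oxygen lone pair of the isopropoxy group would lift it strongly, and it thought that a propyl group would donate only weakly. The forecaster expected the isopropoxy member to have the lower barrier, and it guessed a size for the gap.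

The setting, unless another is named: electronic energy, ωB97M-V/def2-TZVP//B3LYP-D3(BJ)/def2-SVP, the gas phase, with a barrier measured from the separated molecules. On the order of the two members, the blind forecast that the isopropoxy member would have the lower barrier does not hold: the barrier in electronic energy above the separated molecules at ωB97M-V/def2-TZVP//B3LYP-D3(BJ)/def2-SVP in the gas phase for the propyl member, 11.9 kcal/mol, is lower than that for the isopropoxy member, 14.1 kcal/mol. How wide is the gap? The barrier in electronic energy above the separated molecules at ωB97M-V/def2-TZVP//B3LYP-D3(BJ)/def2-SVP in the gas phase of the isopropoxy member lies 2.2 kcal/mol above that of the propyl member. The blind forecast of 3.0 kcal/mol for the gap by which the isopropoxy member would lie below the other, both barriers taken in electronic energy above the separated molecules at ωB97M-V/def2-TZVP//B3LYP-D3(BJ)/def2-SVP in the gas phase, came out 5.2 kcal/mol too large.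

Now open the two transition states. The isopropoxy member has an endo transition state, and the propyl member has an endo transition state too. Which bond do you ask about? Take C3-C4, the bond that C4 gains, and then N9-C5. The charges are IAO charges and the bond orders are of Wiberg's kind, in the IAO basis, at B3LYP-D3(BJ)/def2-SVP. As for the place of the two saddle points on the path, the transition state is early in both members. For those two bonds and for the atoms C3 and N9, the two members are about the same in the share of its change in bond order that C3-C4 has made, the share of its change in bond order that N9-C5 has made, the charge on C3 and the charge on N9, all at the transition state.

So turn your attention to the two alkene carbons. What does the carbon with the group carry? On that atom, the charge on C4 at the transition state of the propyl member, -0.16 e, is more negative than that at the transition state of the isopropoxy member, 0.02 e. And the methylene end? The charge on C5 at the transition state of the propyl member, -0.24 e, is more positive than that at the transition state of the isopropoxy member, -0.27 e.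

Where does the step end? The products are `CC(C)O[C@@H]1CN2CCC(=O)N2C1` and `CCC[C@H]1CN2CCC(=O)N2C1`, each with a new five-membered ring. For these two, the reaction energy in electronic energy between the separate, relaxed molecules of the two sides at ωB97M-V/def2-TZVP//B3LYP-D3(BJ)/def2-SVP in the gas phase for the isopropoxy member, -41.7 kcal/mol, is higher than that for the propyl member, -45.2 kcal/mol.

And the barriers from the method that built the geometries? The barrier in electronic energy above the separated molecules at B3LYP-D3(BJ)/def2-SVP in the gas phase for the isopropoxy member, 9.5 kcal/mol, is higher than that for the propyl member, 7.2 kcal/mol.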